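`C[C:6](CO)=[CH2:5].Fc1c(F)c(F)c([C:2](=[O:10])[O:9][OH:4])c(F)c1F`

In both reactions the same peroxy acid, `[O:10]=[C:2]([O:9][OH:4])c1c(F)c(F)c(F)c(F)c1F`, hands its outer oxygen O4 to an alkene whose C5 is a methylene end and whose C6 carries a methyl group. In both, C5-O4 and C6-O4 form, O4-O9 and O4-H4 break, and H4-O10 forms, all in the same step, giving an epoxide and the acid `O=C(O)c1c(F)c(F)c(F)c(F)c1F`. What differs is the second substituent on C6: `[CH2:5]=[C:6](C)CO` has a hydroxymethyl group there, and `[CH2:5]=[C:6](C)C(F)(F)F` has a trifluoromethyl group. The varied group thus stands directly on an atom that receives a new bond, C6-O4. How high is the barrier in each member? Does the bond at the substituted carbon come equally far in both? Do the bonds around the migrating hydrogen respond as well?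

The energies open the comparison. The level is ωB97M-V/def2-TZVP//B3LYP-D3(BJ)/def2-SVP in the gas phase and the energies are given in electronic energy, unless something else is named; a barrier is counted from the separated molecules. For the exchange of the group on C6, going from the trifluoromethyl member to the hydroxymethyl member lowers the barrier in electronic energy above the separated molecules at ωB97M-V/def2-TZVP//B3LYP-D3(BJ)/def2-SVP in the gas phase by 7.7 kcal/mol, from 23.7 kcal/mol to 16.0 kcal/mol.

Now the two transition states, bond by bond. Here the bond orders are of Wiberg's kind, in the IAO basis, at B3LYP-D3(BJ)/def2-SVP. The transition state is early in both members. The bond to ask about is C6-O4, which ends on the carbon carrying the varied group. The share of its change in bond order that C6-O4 has made at the transition state of the hydroxymethyl member, 21%, is smaller than that at the transition state of the trifluoromethyl member, 31%. Within the hydroxymethyl structure, at the transition state of the hydroxymethyl member, O4-O9 is further along than C6-O4. In the trifluoromethyl structure, C6-O4 is further along than H4-O10 at the transition state of the trifluoromethyl member.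

Then there is O4-H4, which breaks as H4 moves over to O10. The share of its change in bond order that O4-H4 has made at the transition state of the hydroxymethyl member, 5%, is smaller than that at the transition state of the trifluoromethyl member, 11%. Set against C6-O4, C6-O4 is further along than O4-H4 at the transition state of the hydroxymethyl member, and C6-O4 is further along than O4-H4 at the transition state of the trifluoromethyl member. Set against the peroxide bond, O4-O9 is further along than O4-H4 at the transition state of the hydroxymethyl member, and O4-O9 is further along than O4-H4 at the transition state of the trifluoromethyl member. On the hydrogen's two bonds, at the transition state of the trifluoromethyl member, H4-O10 and O4-H4 are about equally far along.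

Beyond these two bonds, the two members are about the same in the mean share of their change in bond order that the several forming and breaking bonds have made, the share of its change in bond order that C5-O4 has made, the share of its change in bond order that H4-O10 has made and the share of its change in bond order that O4-O9 has made, all at the transition state. And the methylene end, where C5-O4 forms? C5-O4 is further along than H4-O10 at the transition state of the hydroxymethyl member, and at the transition state of the trifluoromethyl member, H4-O10 is less advanced than C5-O4.

How evenly do the bonds change overall? The two saddle points show a synchronicity of 0.66 at the transition state of the hydroxymethyl member and a synchronicity of 0.71 at the transition state of the trifluoromethyl member.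

Each step ends in its own epoxide, `C[C@]1(CO)CO1` on the one hand and `C[C@@]1(C(F)(F)F)CO1` on the other. As for where the two steps end, the reaction energy in electronic energy between the separate, relaxed molecules of the two sides at ωB97M-V/def2-TZVP//B3LYP-D3(BJ)/def2-SVP in the gas phase for the hydroxymethyl member, -54.8 kcal/mol, is lower than that for the trifluoromethyl member, -51.2 kcal/mol. Beside the barriers named at the outset stands a second pair: the barrier in electronic energy above the separated molecules at B3LYP-D3(BJ)/def2-SVP in the gas phase for the hydroxymethyl member, 3.8 kcal/mol, is lower than that for the trifluoromethyl member, 12.8 kcal/mol.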